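In the acylketene `Clc1ccccc1[C:8]([CH:5]=[C:2]=[O:1])=[O:4]`, C8 carries a chlorophenyl group whose chlorine stands on the ring carbon next to the point of attachment, and O4 is the carbonyl oxygen on C8. C5 is the neighbouring carbon and bears one hydrogen. C2 has two double bonds, one to O1 and one to C5, and no further substituent. In the alkyne `C[C:9]#[C:7]C`, C7 and C9 are joined by a triple bond and each bears one methyl group, so the two ends of this molecule are alike as drawn. The reaction as drawn is `Clc1ccccc1[C:8]([CH:5]=[C:2]=[O:1])=[O:4].C[C:9]#[C:7]C>>C[c:9]1[o:4][c:8](-c2ccccc2Cl)[cH:5][c:2](=[O:1])[c:7]1C`. The product has a six-membered ring made of O4, C8, C5, C2, C7 and C9. O1 stands outside that ring as the carbonyl oxygen on C2, the chlorophenyl group stays on C8, and the hydrogen stays on C5. The two methyl groups end up on neighbouring ring atoms, C7 and C9. What does this drawing ask of the bonds? The four atoms O4, C8, C5 and C2 form a chain with a double bond at each end and a single bond in the middle, and the ends of that chain, O4 and C2, are the atoms that take up the alkyne. O4 gains a bond to C9, which turns the carbonyl oxygen into a ring oxygen, and C2 gains a bond to C7, which gives C2 a third neighbour. Two bonds form in this step, and no bond breaks. How high is the barrier of this step? Energies are electronic, at B3LYP-D3(BJ)/def2-SVP; the barrier is counted from the complex of the two partners; each number in a solvent rests on single points at the gas-phase geometries and is set against the gas phase; 0.5 kcal/mol or less counts as about the same. The calculation gives this step a barrier of 20.6 kcal/mol in the gas phase. With the conductor-like model, acetonitrile lowers the barrier by 0.7 kcal/mol; toluene lowers it by 0.4 kcal/mol: the second counts as about the same as in the gas phase. With SMD, acetonitrile lowers the barrier by 0.9 kcal/mol; toluene lowers it by 0.9 kcal/mol. The conductor-like model and SMD lie within 0.5 kcal/mol of each other in the barrier, for each solvent. Charges are IAO charges. The labelled atoms are O1, C2, C5, C8 and O4 of the acylketene and C7 and C9 of the alkyne: O4-C9 and C2-C7 form, C8-C5 rises to a double bond, O4-C8 and C5-C2 drop to single bonds, and C9-C7 goes from a triple to a double bond. Signs aside, the labelled atoms bear about as much charge at the transition state as at the reactant end of the path. Take 100 steps computed alike whose labelled atoms bear about as much charge, signs aside, at the transition state: acetonitrile in the conductor-like model lowers the barrier in 46 of them, leaves it about the same in 36 and raises it in 18; this step is among the 46 with the lower barrier; in SMD acetonitrile lowers this step's barrier.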